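What the forecaster could see: the drawn structures and which bonds change. What it could not see: any number from the calculation.

The step as drawn: `c1cccn1-c1c(/[CH:8]=[N:3]/c2ccc(cc2)F)scc1.[N:6]1([C:7]2CCCC[CH:9]=2)[C@H]([C:1]([OH:4])=O)CCC1>>c1c([NH:3][C@H:8]([C@@H:9]2/[C:7](CCCC2)=[N+:6]2/CCC[C@H]2[C:1](=O)[O-:4])c2sccc2-n2cccc2)ccc(F)c1`

The drawing shows an addition of a proline enamine to an imine.

Reading the labels: in the substrate, N3 and C8 are the two imine atoms. N3 carries the fluorophenyl group. C8 carries a thiophene ring, and the thiophene carbon next to that attachment carries a pyrrole ring through the pyrrole nitrogen. In the cyclohexanone proline enamine, C7 and C9 are the two carbons of the double bond, and C7 is joined to the proline ring nitrogen N6. H4 is the acid proton on O4.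

On the product side, C8-C9 forms and N3-H4 forms, while H4-O4 breaks. C7-C9 turns into a single bond, N6-C7 turns into a double bond, and N3-C8 becomes a single bond. As drawn, N6 bears a formal plus charge and O4 a formal minus charge.

The forecaster pictured a single cyclic transition state coupling the attack of C9 on C8 to the handover of H4 from O4 to N3. The forecaster reasoned that charge separation would be costly in the gas phase. It reasoned that N3 would become much more basic as C8 came under attack, and that H4 would therefore stand closer to N3 than to O4 at the saddle point. The forecaster judged that the attack on C8 should be fairly late because the imine should be a weaker electrophile than an aldehyde. It reasoned that the cyclic transition state would retain much of the binding between the two reactants, but that it would pay for lost imine conjugation and for charge separation.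

Now the calculation. The source of energies and coordinates is OrbMol v2 (a neural network potential). Numbers mean gas-phase electronic energy, measured from the complex of the two partners.

How high is the step? The computation finds a barrier of 26.1 kcal/mol. The blind forecast of 13.0 kcal/mol for the barrier lay 13.1 kcal/mol too low. The step as a whole carries a 3.9 kcal/mol reaction energy from the first minimum to the last. The start is one located arrangement of the partners, in one conformer, which need not be the lowest.

Next, the bonds. Bond orders are of Wiberg's kind, computed with GFN2-xTB. The enamine part of the saddle point has a bond order of 1.37 for C7-C9 in the transition state and a bond order of 1.37 for N6-C7. The imine part shows a bond order of 1.34 for N3-C8, and the acid part shows a bond order of 1.44 for O4-C1.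

Now the new carbon-carbon bond, which comes with a bond order of 0.33 for C8-C9. The product has C8-C9 at 1.56 Å at the product end of the path, and the computed saddle point has a C8-C9 distance of 2.22 Å in the transition structure. The guess of 2.05 Å for C8-C9 proved 0.17 Å too short.

Then the proton, oxygen side first. The saddle point has a bond order of 0.10 for H4-O4. The reactant has H4-O4 measuring 0.97 Å at the start of the path, and the saddle point has H4-O4 measuring 1.62 Å in the transition structure.

On the nitrogen side, the saddle point has a bond order of 0.79 for N3-H4. The product has N3-H4 of length 1.02 Å at the product end, and the saddle point has N3-H4 at 1.05 Å at the transition state. The guess of 1.15 Å for N3-H4 proved 0.10 Å too long. The potential stands in for ωB97M-V in def2-TZVPD. A correction fitted to DFT on like steps lowered the energy of the saddle point by three tenths of a kcal/mol. Zero-point energy is left out of the electronic energies, and a hydrogen moves in this step.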